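Exam question: for the step `[CH:5]#[N+:4][CH2-:6].C[C:9](C(F)F)=[O:8]>>C[C@@:9]1(C(F)F)[CH:5]=[N:4][CH2:6][O:8]1`, which bonds change, what does the transition state look like, how high is the barrier and where does the step end?

C5 carries one hydrogen and a triple bond to N4, which has a formal positive charge. C6, on the other side of N4, is a methylene end with a formal negative charge. C9 is the carbon of a carbonyl group and carries a methyl group and a difluoromethyl group, and O8 is the oxygen of that group. The step drawn here, read from left to right, is a 1,3-dipolar cycloaddition of a nitrile ylide to a carbonyl group. Partner A is `[CH:5]#[N+:4][CH2-:6]`, which bears N4, C5 and C6, and partner B is `C[C:9](=[O:8])C(F)F`, which bears O8 and C9. The product, `C[C@@:9]1(C(F)F)[CH:5]=[N:4][CH2:6][O:8]1`, contains a five-membered ring. Two bonds form to make it, C5-C9 and C6-O8, while N4-C5 drops to a double bond and C9-O8 drops to a single bond.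

Three questions are open from the drawing. Do these changes happen in one go? Which new bond has come further at the transition state? Which partner gives electrons to the other?

On the first question, along the path the bonds change in one stage. The saddle point on this path has a single imaginary frequency of 269i cm-1. Its optimised structure has lengths of 2.11 Å for C5-C9 and 2.46 Å for C6-O8 at the transition state. The ring then closes with a C5-C9 distance of 1.52 Å at the product end of the path and a C6-O8 distance of 1.43 Å.

To judge how far each bond has come, note that the bond orders are of Wiberg's kind, in the IAO basis and the charges are IAO charges, at B3LYP-D3(BJ)/def2-SVP. The bond order of C6-O8 at the transition state, 0.16, is smaller than that of C5-C9, 0.36. In terms of progress, C5-C9 has made 34% of its change in bond order at the transition state, and C6-O8 has made 15% of its change in bond order. Along the path C6-O8 lags behind C5-C9. Among the bonds already present in the partners, the saddle point has C9-O8 with a bond order of 1.58 at the transition state and N4-C6 with a bond order of 1.59. Where does this point lie between the two ends? The two forming bonds have made 25% of their change in bond order on average, and the transition state is early.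

Now the flow of electrons. Partner A has given up 0.29 e of charge at the transition state, and partner B has taken up 0.29 e of charge at the transition state. At the oxygen, the calculation places -0.40 e on O8 at the reactant end of the path and -0.50 e on O8 at the transition state. At the carbon of partner A that attacks C9, it places -0.22 e on C5 at the reactant end of the path and -0.08 e on C5 at the transition state.

What does it cost to bend each partner into shape, and what comes back from their contact? For the energies, unless something else is named, an energy here is an electronic energy with zero-point energy at ωB97M-V/def2-TZVP on geometries from B3LYP-D3(BJ)/def2-SVP in the gas phase, and a barrier is counted from the complex of the two partners. The electronic distortion energy of partner A at B3LYP-D3(BJ)/def2-SVP in the gas phase, 9.3 kcal/mol, and that of partner B, 9.1 kcal/mol, are about the same. The same structure has an electronic interaction energy of -21.1 kcal/mol between the two distorted partners at the transition state at B3LYP-D3(BJ)/def2-SVP in the gas phase.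

How high is the climb from the complex? The calculation arrives at a barrier of 5.0 kcal/mol in electronic energy with zero-point energy above the complex of the two partners at ωB97M-V/def2-TZVP//B3LYP-D3(BJ)/def2-SVP in the gas phase.

Where does the step end? It ends at the ring, with a reaction energy of -51.6 kcal/mol in electronic energy with zero-point energy between the minima at the two ends of the path at ωB97M-V/def2-TZVP//B3LYP-D3(BJ)/def2-SVP in the gas phase.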